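The bonds to make in `[CH:4]#[N+:3][O-:6].COC(=O)[C:8]1=[CH:7]CCC1=O>>COC(=O)[C@@:8]12C(=O)CC[C@@H:7]1[O:6][N:3]=[CH:4]2` are C4-C8 and O6-C7. What gets taken apart is bond order: the C4-N3 triple bond becomes a double bond and C8-C7 drops to a single bond. The step drawn here, read from left to right, is a 1,3-dipolar cycloaddition of a nitrile oxide to an alkene.

The nitrile oxide is the bare parent, `[CH:4]#[N+:3][O-:6]`: a chain of three atoms with one hydrogen on C4, the formal plus charge on N3 and the formal minus charge on O6. The alkene, `COC(=O)[C:8]1=[CH:7]CCC1=O`, is a ring of five carbons with its double bond between C8 and C7. C8 carries the methyl ester group and is bonded directly to the ring ketone carbon, so it has no hydrogen. C7 carries one hydrogen and a ring methylene, and a second methylene joins that one to the ketone carbon. The labels say which way round the partners meet: C4 bonds to C8, the carbon with the ester group, and O6 bonds to C7, the carbon with the hydrogen. The ester group and the ketone are spectators: their atoms carry no labels and keep their bonds as drawn.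

The product, `COC(=O)[C@@:8]12C(=O)CC[C@@H:7]1[O:6][N:3]=[CH:4]2`, has a new ring of five atoms, C4, N3, O6, C7 and C8, fused to the carbocycle along C8-C7. C8 is now a quaternary centre holding C4, the ester group, the ketone carbon and C7; C7 holds O6 and its hydrogen; C4 keeps its hydrogen and has its double bond to N3. The formal charges of the nitrile oxide are gone, and C7 and C8 are stereocentres as drawn.

Electronic energies in the gas phase, barriers from the separated molecules; both levels on geometries from B3LYP-D3(BJ)/def2-SVP. The barrier of this step: 7.4 kcal/mol at B3LYP-D3(BJ)/def2-SVP; 10.5 kcal/mol at B3LYP-D3(BJ)/def2-TZVP; the move, +3.1 kcal/mol. The 1,453 steps of its class computed alike show +2.9 kcal/mol in the median for that change, eight of ten between +2.1 kcal/mol and +4.0 kcal/mol: this step lies inside that span. In eight of ten or more of these steps the class's median, added to the barrier at B3LYP-D3(BJ)/def2-SVP, gave the barrier at B3LYP-D3(BJ)/def2-TZVP to within 1.1 kcal/mol: on a next step of the class computed alike allow for that much. On this step itself 7.4 kcal/mol with the median added gives 10.3 kcal/mol, 0.2 kcal/mol from the 10.5 kcal/mol at B3LYP-D3(BJ)/def2-TZVP: within that allowance.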